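Seeing the two structures, the forecaster thought of a ring closure in which both molecules bring groups that pull electrons away. The reaction is `COC(=O)[C:4](C#N)=[N+:7]=[N-:8].COC(=O)[CH:6]=[CH2:1]>>COC(=O)[C@:4]1(C#N)[N:7]=[N:8][CH2:1][C@@H:6]1C(=O)OC`. As drawn, C4 carries a cyano group and an ester group, N7 and N8 continue the chain from C4, and the alkene has an ester group on C6 and a methylene end at C1. In the drawing C4-C6 forms and N8-C1 forms, so a ring of five atoms closes in the product. Partner A is `COC(=O)[C:4](C#N)=[N+:7]=[N-:8]`, which bears C4, N7 and N8, and partner B is `[CH2:1]=[CH:6]C(=O)OC`, which bears C1 and C6.

How high should the climb be? The forecaster reasoned that two electron-poor molecules would make a poor electronic match. It reasoned that the barrier should therefore exceed that of a diazo compound meeting an electron-rich alkene. The forecaster expected the quaternary centre being built at C4 next to the substituted C6 to add to the cost.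

How long should the forming bonds be at the saddle point? The forecaster mistook N8 for the nucleophilic end, which in a diazo unit is the carbon, and judged C1 to be the electrophilic site of the acrylate. On that premise, it expected the contact between N8 and C1 to be the natural polar match and thus the tighter one. The bond between C4 and C6 was expected to stay long, since the forecaster thought both carbons substituted and electron-deficient.

Where along the path should the saddle point lie? The forecaster reasoned that trading two pi bonds for two sigma bonds should release much energy. It expected the geometry at the top to look like the starting molecules, an early transition state.

Now to the geometry of the optimised saddle point, where the reacting atoms form a ring of five atoms. The carbon-carbon contact comes out as C4-C6 at 2.27 Å at the transition state. The forecast of 2.50 Å for C4-C6 is 0.23 Å longer than the calculated value. For reference, the finished ring has C4-C6 at 1.57 Å at the product end of the path.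

The nitrogen-carbon contact is the next distance to ask about. The calculation finds N8-C1 at 1.99 Å at the transition state. On this distance, the forecast of 2.20 Å for N8-C1 is 0.21 Å longer than the calculated value. The finished ring has N8-C1 at 1.47 Å at the product end of the path.

What does the climb cost? A word on conventions is needed at this point: unless something else is named, an energy here is an electronic energy at ωB97X-D/def2-TZVP on geometries from B3LYP-D3(BJ)/def2-SVP in the gas phase, and a barrier is counted from the separated molecules. Splitting the energy at the geometry level into parts, the 28.5 kcal/mol of electronic energy to distort partner A, the 9.9 kcal/mol of electronic energy to distort partner B and the electronic interaction energy of -25.8 kcal/mol between them add up to the barrier of 12.6 kcal/mol in electronic energy above the separated molecules at B3LYP-D3(BJ)/def2-SVP in the gas phase. With the larger basis set the computed result is a 21.9 kcal/mol barrier in electronic energy above the separated molecules at ωB97X-D/def2-TZVP//B3LYP-D3(BJ)/def2-SVP in the gas phase. As to the height, the blind forecast of 21.0 kcal/mol for the barrier in electronic energy above the separated molecules at ωB97X-D/def2-TZVP//B3LYP-D3(BJ)/def2-SVP in the gas phase lies 0.9 kcal/mol under the calculated value and counts as a hit. Beyond the saddle point the ring closure ends with a -23.4 kcal/mol reaction energy in electronic energy between the separate, relaxed molecules of the two sides at ωB97X-D/def2-TZVP//B3LYP-D3(BJ)/def2-SVP in the gas phase.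

How far have the bonds come at the top? For what follows, charges are IAO charges and bond orders are Wiberg bond orders in the IAO basis, at B3LYP-D3(BJ)/def2-SVP. In these terms C4-C6 has made 36% of its change in bond order at the transition state, and N8-C1 has made 48% of its change in bond order. Over both contacts, the two forming bonds have made 42% of their change in bond order on average. The same analysis yields a synchronicity of 0.86 at the transition state, and along the path the bonds change in one stage. That leaves the place of the saddle point on the path: the blind forecast that the transition state would be early does not hold: the saddle point is central.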